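`COC(=O)[N:2]=[N+:6]=[N-:1].CO[C:3](C)=[CH2:4]`

Five atoms make up the ring in which the bonds change: N2, N6 and N1 from the azide, C3 and C4 from the alkene. The reaction as drawn is `COC(=O)[N:2]=[N+:6]=[N-:1].CO[C:3](C)=[CH2:4]>>COC(=O)[N:2]1[N:6]=[N:1][C@@:3](C)(OC)[CH2:4]1`. The step drawn here, read from left to right, is a 1,3-dipolar cycloaddition of an azide to an alkene.

Take the partners one at a time. The azide `COC(=O)[N:2]=[N+:6]=[N-:1]` is a chain of three nitrogens. N2 carries the methoxycarbonyl group, N6 stands in the middle with the formal plus charge, and N1 sits at the open end with the formal minus charge. The alkene `[CH2:4]=[C:3](C)OC` has a methylene end at C4, and C3 carries a methyl group and a methoxy group.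

The product `COC(=O)[N:2]1[CH2:4][C@:3](C)(OC)[N:1]=[N:6]1` holds a five-membered ring. Two bonds form, N2-C4 and N1-C3. As drawn, N2-N6 drops to a single bond, and C4-C3 drops to a single bond. In the product, N6 and N1 share a double bond. N2 is bonded to N6, to C4 and to the carbonyl carbon. C3 is bonded to N1, to C4, to the methyl group and to the methoxy oxygen. C4 carries two hydrogens on both sides of the arrow.

The setting, unless another is named: electronic energy, B3LYP-D3(BJ)/def2-SVP, the gas phase, with a barrier measured from the complex of the two partners. By bond order is meant the Wiberg bond order in the IAO basis, by charge the IAO charge.

Where on the way from the two partners to the ring does the transition state lie? The transition state is reached at 42% of the stretch of the path in which the bonds change. How far have the two new bonds come at that place? At the transition state the two forming bonds stand, on average, at 34% of their change in bond order; under 40% counts as early and over 60% as late, so it is early; the per cent of the stretch measures something else, the place on the way. The atoms to look at there are N2 with C4 and N1 with C3. The point at 42% of the stretch of the path in which the bonds change has an electronic energy at B3LYP-D3(BJ)/def2-SVP in the gas phase of 27.4 kcal/mol above the complex of the two partners, with 2.11 Å for N2-C4 (bond order 0.34), 2.20 Å for N1-C3 (0.31).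

How high is the barrier of this step? The calculation gives a 27.4 kcal/mol barrier above the complex of the two partners, in electronic energy at B3LYP-D3(BJ)/def2-SVP in the gas phase. Beside it stands a 32.0 kcal/mol barrier above the complex of the two partners, in electronic energy at ωB97M-V/def2-TZVP//B3LYP-D3(BJ)/def2-SVP in the gas phase.

Do N2-C4 and N1-C3 change together or one after the other? Along the path N2-C4 and N1-C3 change together. N2-C4 has made half of its change by 53% of the stretch of the path in which the bonds change, and N1-C3 has made half of its change by 55% of that stretch. The path has a single stage.

Look again at N2 with C4 and at N1 with C3, now on the far side of the transition state. The point at 73% of the stretch of the path in which the bonds change has an electronic energy at B3LYP-D3(BJ)/def2-SVP in the gas phase of 14.6 kcal/mol above the complex of the two partners, with 1.78 Å for N2-C4 (bond order 0.75), 1.87 Å for N1-C3 (0.67). The point at 73% of that stretch is not the path's end: its energy stands 33.0 kcal/mol above the minimum at the product end of the path. For the whole step, the calculation gives a reaction energy of -18.4 kcal/mol between the minima at the two ends of the path, in electronic energy at B3LYP-D3(BJ)/def2-SVP in the gas phase.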